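`C/[CH:5]=[CH:3]/[CH-:4][N+:7]#[C:8]c1ccc(Br)cc1`

One bond has to be made here, C8-C5, and the reaction as drawn is `C/[CH:5]=[CH:3]/[CH-:4][N+:7]#[C:8]c1ccc(Br)cc1>>C[C@@H:5]1[CH:3]=[CH:4][N:7]=[C:8]1c1ccc(Br)cc1`. As drawn, from left to right, this step is a 1,5-electrocyclisation of a C-vinyl nitrile ylide. Read the left side atom by atom. The chain starts with a methyl group on C5. C5 is double-bonded to C3, C3 is single-bonded to C4, and C4 carries the negative charge. C4 is joined to N7, which carries the positive charge. C8, at the other end of a nitrogen-carbon triple bond, carries the bromophenyl ring.

The right side has no formal charges and holds a five-membered ring. Its ring atoms are C5, C3, C4, N7 and C8. The methyl group is still on C5 and the bromophenyl ring is still on C8. In the ring, C4-C3 is the carbon-carbon double bond, and C5 is the ring carbon that carries a hydrogen and the methyl group. All the atoms of the left side are there on the right, so this is one molecule closing on itself. Nothing in the drawing is broken outright. C3-C5 drops to a single bond, C4-C3 rises to a double bond and N7-C8 drops from a triple to a double bond. C4-N7 is drawn single on both sides.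

Energies and bond orders come from the calculation. Here the level is B3LYP-D3(BJ)/def2-SVP in the gas phase, energies are told in electronic energy and a barrier is measured from the minimum at the reactant end of the path, save where something else is named. Bond orders are Wiberg bond orders in the IAO basis and charges are IAO charges. The path runs in one stage.

The atoms to watch along the path are C8 and C5, the two ends of the new bond. At 25% of the stretch of the path in which the bonds change, the electronic energy at B3LYP-D3(BJ)/def2-SVP in the gas phase is 11.0 kcal/mol above the minimum at the reactant end of the path, with C8-C5 at 2.54 Å (bond order 0.24).

Where does the transition state lie? The transition state lies at 33% of the stretch of the path in which the bonds change. How high does it stand? The calculation finds a barrier of 11.3 kcal/mol in electronic energy above the minimum at the reactant end of the path at B3LYP-D3(BJ)/def2-SVP in the gas phase. Right beside it stands a barrier of 9.0 kcal/mol in electronic energy above the minimum at the reactant end of the path at ωB97M-V/def2-TZVP//B3LYP-D3(BJ)/def2-SVP in the gas phase.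

How far has C8-C5 come at the transition state? Early or late is judged here by the bond order: the forming bond has come 25% of its way at the transition state (early under 40%, late over 60%), which makes it early; the place on the way, in per cent of the stretch, is a second measure. Where on the stretch is C8-C5 half changed? C8-C5 is half changed at 51% of the stretch of the path in which the bonds change.

Look once more at C8 and C5. At 99% of the stretch of the path in which the bonds change, the electronic energy at B3LYP-D3(BJ)/def2-SVP in the gas phase is 17.5 kcal/mol below the minimum at the reactant end of the path, with C8-C5 at 1.65 Å (bond order 0.94). The point at 99% of that stretch is not the path's end: its energy stands 22.6 kcal/mol above the minimum at the product end of the path. The whole step comes out with a reaction energy that comes to -40.1 kcal/mol in electronic energy between the minima at the two ends of the path at B3LYP-D3(BJ)/def2-SVP in the gas phase. On the same geometries the more reliable ωB97M-V/def2-TZVP gives this step a reaction energy of -48.8 kcal/mol.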